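`FC(F)(F)Oc1ccccc1[C:6]1=[CH:2][C:5](=[O:9])[C:8](=[O:7])[O:3]1>>FC(F)(F)Oc1ccccc1[C:6]([CH:2]=[C:5]=[O:9])=[O:3].[C-:8]#[O+:7]`

`c1ccc([C:6]2=[CH:2][C:5](=[O:9])[C:8](=[O:7])[O:3]2)c(C2OCCO2)c1>>c1ccc([C:6]([CH:2]=[C:5]=[O:9])=[O:3])c(C2OCCO2)c1.[C-:8]#[O+:7]`

One class holds both reactions shown: taken from left to right as drawn, either one is a loss of carbon monoxide from a furan-2,3-dione to an alpha-oxoketene.

The trifluoromethoxy member and the 1,3-dioxolan-2-yl member differ in one group, the one that gives each its name. On the left-hand side of each reaction stands one molecule: a five-membered ring of O3, C6, C2, C5 and C8, with a benzene ring on C6, O9 on C5 and O7 on C8. On the right-hand side stand two molecules: carbon monoxide, made up of C8 and O7, and an open chain in which C6 bears O3 and the benzene ring, while C2 links C6 to the ketene unit of C5 and O9. In both reactions two bonds are gone, O3-C8 and C8-C5, the two ring bonds of C8, and no new pair of atoms is joined. Among the atoms bonded on both sides, O3-C6 rises to a double bond, C5-C2 rises to a double bond, C2-C6 drops to a single bond, and C8-O7 rises to the triple bond of carbon monoxide. The changed group stands on the benzene ring, on the carbon next to the one that carries C6, on both sides of each reaction. It is on none of the atoms whose bonds change and next to none of them: two benzene carbons lie between its point of attachment and C6. In the trifluoromethoxy member that point of attachment is the group's oxygen; in the 1,3-dioxolan-2-yl member it is the carbon between the two oxygens of a five-membered ring.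

Only the level changes; the reaction energies stay electronic and in the gas phase; a difference of 1.0 kcal/mol or less is too close to call; above that, the lower reaction energy is the more negative or less positive one; the same structures, those optimised at B3LYP-D3(BJ)/def2-SVP, are used at both levels; a reaction energy is, for both members, the difference between the separate, relaxed molecules of the two sides, left-hand side subtracted from right-hand side.

The trifluoromethoxy member has a reaction energy of 21.8 kcal/mol at B3LYP-D3(BJ)/def2-SVP, the 1,3-dioxolan-2-yl member one of 22.1 kcal/mol; the two differ by 0.3 kcal/mol: too close to call.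

At ωB97M-V/def2-TZVP the reaction energy of the trifluoromethoxy member is 13.2 kcal/mol and that of the 1,3-dioxolan-2-yl member 14.4 kcal/mol: a difference of 1.2 kcal/mol, and the trifluoromethoxy member lies lower.

The difference, the 1,3-dioxolan-2-yl member's reaction energy less the trifluoromethoxy member's, is what a formal exchange would cost or give: the 1,3-dioxolan-2-yl member's reaction forwards together with the trifluoromethoxy member's backwards.

Putting ωB97M-V/def2-TZVP in place of B3LYP-D3(BJ)/def2-SVP shifts the trifluoromethoxy member's reaction energy by -8.6 kcal/mol and the 1,3-dioxolan-2-yl member's by -7.7 kcal/mol; that takes the difference from +0.3 kcal/mol to +1.2 kcal/mol: a change of 0.9 kcal/mol.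

For 345 counted pairs from 238 reactions of the class, a reaction energy shifts by 8.0 kcal/mol in the median, a difference by 0.5 kcal/mol (sizes only); eight in ten differences change by 1.8 kcal/mol at most; 200 pairs can be ranked at B3LYP-D3(BJ)/def2-SVP, and at ωB97M-V/def2-TZVP the ranking is unchanged in 177, reversed in none and lost, as too close, in 23; this pair is one of the pairs counted for the class.

If a pair is a new one of this class, the difference at B3LYP-D3(BJ)/def2-SVP is kept as the estimate at ωB97M-V/def2-TZVP, with 1.8 kcal/mol either way covering eight cases out of ten; the ranking is kept in 177 of 200 ranked pairs; a difference changes by 0.5 kcal/mol in the median, a reaction energy on its own shifts by 8.0 kcal/mol: at least twice as much; what is measured is the change of level, not the error of either level.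

Held against that rule, this pair's difference changes by 0.9 kcal/mol, within the rule's 1.8 kcal/mol; no ranking can be given at B3LYP-D3(BJ)/def2-SVP; at ωB97M-V/def2-TZVP the trifluoromethoxy member is the lower.

How often such an estimate holds was counted on some computed cases of the class; for further cases it may hold less often.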